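How does this step run, `CC[n:4]1[n:9][c:7](-c2ccoc2)[o:8][c:2]1=O>>CC[N-:4][N+:9]#[C:7]c1ccoc1.O=[C:2]=[O:8]`, and how high is its barrier?

The forecaster thought at once of a five-membered ring that would fall apart into two molecules. Let us walk the same road, from the drawing and with no numbers in hand, and only then turn to the calculation. The ring holds N4, N9, C7, O8 and C2. C2 carries an exocyclic oxygen, N4 carries the ethyl group, and C7 carries the furyl group. Two ring bonds break, C7-O8 and N4-C2. On the right, C2 and O8 leave with that exocyclic oxygen as carbon dioxide. N4, N9 and C7 remain as an open chain, drawn with a triple bond between N9 and C7, a positive charge on N9 and a negative charge on N4. The step drawn here, read from left to right, is a loss of carbon dioxide from a 1,3,4-oxadiazol-2(3H)-one to a nitrile imine.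

Now take the forecast one question at a time, beginning with the height. The forecaster reasoned that the ring would hold considerable delocalisation. It thought the nitrile imine would be a high-energy dipole, and it concluded that opening the ring should cost much enthalpy. The forecaster argued that the furyl group on C7 should conjugate with the developing triple bond. It mistakenly assumed the ethyl group on N4 would help the anionic end as a mild donor, though electron donation in itself destabilises a negative charge. The forecaster concluded that the barrier should therefore stand somewhat under that of an unsubstituted case.

What about the shape of the saddle point? The forecaster argued that stretching C7-O8 would build up a positive C7 supported by N9 and the furyl group. It expected that bond to run ahead. The forecaster expected N4-C2 to stay amide-like and to keep some conjugation for longer. It reasoned that this bond should lag. It judged that the fragmentation would be enthalpically uphill and that both bonds would be well stretched at the saddle point. The transition state should therefore lie on the product side of the path.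

With that laid out, we can turn to the calculation, and one convention comes first: unless something else is named, an energy here is a free energy (low modes after Grimme, 1 M) at B3LYP-D3(BJ)/def2-SVP in the gas phase and a barrier is counted from the reactant at its lowest located minimum. Begin with the two ends of the path. The step as drawn comes with a reaction energy of 35.0 kcal/mol at B3LYP-D3(BJ)/def2-SVP in the gas phase, in free energy (low modes after Grimme, 1 M), between the separate, relaxed molecules of the two sides. Next, consider the surroundings of the molecule, which enter as continuum models. At B3LYP-D3(BJ)/def2-SVP, in electronic energy, a conductor-like polarizable continuum model of acetonitrile in place of the gas phase lowers the barrier, counted from the reactant at its lowest located minimum, by 6.2 kcal/mol. At B3LYP-D3(BJ)/def2-SVP, in electronic energy, a conductor-like polarizable continuum model of toluene in place of the gas phase lowers the barrier, counted from the reactant at its lowest located minimum, by 3.3 kcal/mol.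

Now for the height itself, which you asked about. The calculation offers a 56.4 kcal/mol barrier at PBE0-D3(BJ)/def2-SVP//B3LYP-D3(BJ)/def2-SVP in the gas phase, in free energy (low modes after Grimme, 1 M), above the reactant at its lowest located minimum. Beside it stands a 55.6 kcal/mol barrier at ωB97M-V/def2-TZVP//B3LYP-D3(BJ)/def2-SVP in the gas phase, in free energy (low modes after Grimme, 1 M), above the reactant at its lowest located minimum. Next comes a 54.4 kcal/mol barrier at ωB97X-D/def2-TZVP//B3LYP-D3(BJ)/def2-SVP in the gas phase, in free energy (low modes after Grimme, 1 M), above the reactant at its lowest located minimum. Last comes a 50.2 kcal/mol barrier at B3LYP-D3(BJ)/def2-SVP in the gas phase, in free energy (low modes after Grimme, 1 M), above the reactant at its lowest located minimum. The blind forecast of 37.0 kcal/mol for the barrier in free energy (low modes after Grimme, 1 M) above the reactant at its lowest located minimum at B3LYP-D3(BJ)/def2-SVP in the gas phase lies 13.2 kcal/mol under the calculated value.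

Let us take the two ring bonds one at a time. At the start of the path the ring has C7-O8 measuring 1.36 Å at the reactant end of the path. The optimised saddle point has C7-O8 measuring 2.51 Å at the transition state. The forecast of 2.05 Å for C7-O8 is 0.46 Å shorter than the calculated value. The second ring bond begins with N4-C2 measuring 1.37 Å at the reactant end of the path. At the saddle point we find N4-C2 measuring 1.68 Å at the transition state. The forecast of 1.85 Å for N4-C2 is 0.17 Å longer than the calculated value.

Lengths are one measure, and bond orders are another. By bond order is meant the Wiberg bond order in the IAO basis, by charge the IAO charge. The saddle point shows C7-O8 with a bond order of 0.10 at the transition state and N4-C2 with a bond order of 0.60. The remaining skeleton shows C7-N9 with a bond order of 2.16, C2-O8 with a bond order of 1.61 and N9-N4 with a bond order of 1.29. The ring oxygen has -0.31 e on O8 at the reactant end of the path and -0.52 e on O8 at the transition state. The ring carbon beside it has 0.53 e on C2 at the reactant end of the path and 0.57 e on C2 at the transition state.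

Finally, how far has each breaking bond travelled? C7-O8 has made 91% of its change in bond order, while N4-C2 has made 49% of its change in bond order. The two breaking bonds have made 70% of their change in bond order on average. That brings us to where the saddle point sits on the path: the blind forecast that the transition state would be late holds: the saddle point is late.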